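Start with what the drawing shows, and trust nothing beyond it: `C=C/[CH:3]=[N+:1](/C)[CH2-:4].C[C:7]#[C:9]C(F)(F)F>>C=C[C@H:3]1[N:1](C)[CH2:4][C:7](C)=[C:9]1C(F)(F)F`. C3 carries a hydrogen and a vinyl group and stands double-bonded to N1. N1 bears a methyl group and the formal positive charge. C4 is a methylene end with the formal negative charge. In the alkyne, C7 bears a methyl group, C9 bears a trifluoromethyl group, and C9-C7 is a triple bond. The step drawn here, read from left to right, is a 1,3-dipolar cycloaddition of an azomethine ylide to an alkyne.

The labels fix the pairing. C3-C9 forms, so the carbon with the vinyl group is joined to the carbon with the trifluoromethyl group. C4-C7 forms, so the methylene end is joined to the carbon with the methyl group. C3-N1 drops to a single bond. C9-C7 is a double bond in the product as drawn. The product has a five-membered ring with one nitrogen in it. The vinyl group appears on both sides of the arrow with its double bond intact, and both formal charges are gone on the right. C3 is a stereocentre in the product as drawn.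

A drawing holds no distances and no heights, so from here on the calculation has to be questioned. Here, energies are given in electronic energy at B3LYP-D3(BJ)/def2-SVP in the gas phase, unless something else is named, and a barrier is counted from the complex of the two partners. Likewise, charges are IAO charges and bond orders are Wiberg bond orders in the IAO basis.

What separates C3 from C9, and C4 from C7, near the start of the stretch in which they change? 1% of the way along the stretch of the path in which the bonds change the electronic energy at B3LYP-D3(BJ)/def2-SVP in the gas phase lies 2.2 kcal/mol above the complex of the two partners; C3-C9 measures 2.86 Å (bond order 0.05), C4-C7 measures 2.81 Å (0.07).

Where does the transition state lie? The transition state is reached at 26% of the stretch of the path in which the bonds change.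

How high is it? The calculation gives a 3.7 kcal/mol barrier in electronic energy above the complex of the two partners at B3LYP-D3(BJ)/def2-SVP in the gas phase; beside it stands a 4.2 kcal/mol barrier in electronic energy above the complex of the two partners at ωB97M-V/def2-TZVP//B3LYP-D3(BJ)/def2-SVP in the gas phase.

And how far have the two forming bonds come at that saddle point? Early or late is judged here by the bond orders: on average the two forming bonds have come 17% of their way at the transition state (early under 40%, late over 60%), which makes it early; the place on the way, in per cent of the stretch, is a second measure.

In the calculation, along the path the bonds change in one stage.

And past the transition state, what lengths do C3-C9 and C4-C7 have? 76% of the way along the stretch of the path in which the bonds change the electronic energy at B3LYP-D3(BJ)/def2-SVP in the gas phase lies 30.8 kcal/mol below the complex of the two partners; C3-C9 measures 1.98 Å (bond order 0.70), C4-C7 measures 1.66 Å (0.90). At 76% of that stretch the path is not yet at its end: the energy there lies 42.5 kcal/mol above the minimum at the product end of the path. The step as a whole comes out at a -73.3 kcal/mol reaction energy in electronic energy between the minima at the two ends of the path at B3LYP-D3(BJ)/def2-SVP in the gas phase.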